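Trust the drawing only as far as it goes. In `COC(=O)[C:7]#[N+:2][N-:3]C`, C7 carries the ester group and is drawn triply bonded to N2, which bears the formal positive charge; N3, bonded to N2, bears the formal negative charge and a methyl group. In `FC(F)(F)C[C:6]#[CH:1]`, C6 carries a methylene group, and that methylene group carries the trifluoromethyl group, while C1, at the other end of the triple bond, holds the one hydrogen.

The reaction as drawn is `COC(=O)[C:7]#[N+:2][N-:3]C.FC(F)(F)C[C:6]#[CH:1]>>COC(=O)[c:7]1[n:2][n:3](C)[cH:1][c:6]1CC(F)(F)F`. As drawn, from left to right, this step is a 1,3-dipolar cycloaddition of a nitrile imine to an alkyne.

Read the two sides against each other. Two bonds form, C7-C6 and N3-C1. The labels pair C7 with C6 and N3 with C1, and no other pairing is drawn. N2 takes on no new partner: it stays bonded to C7 and N3. In `COC(=O)[c:7]1[n:2][n:3](C)[cH:1][c:6]1CC(F)(F)F`, the atoms C7, N2, N3, C1 and C6 stand in one ring. The ester group has stayed on C7, the methyl group on N3, the methylene group on C6 and the hydrogen on C1. C6-C1 is drawn triple on the left and stands in the ring on the right; C7-N2 likewise.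

So much the structures give; everything past this point has to come from the calculation. A sceptic wants the terms fixed before any figure. Energies are given in electronic energy at B3LYP-D3(BJ)/def2-SVP in the gas phase and a barrier is counted from the complex of the two partners, unless something else is named. By bond order is meant the Wiberg bond order in the IAO basis, by charge the IAO charge.

The path runs in one stage. Where on that path does the transition state lie? The transition state comes at 22% of the stretch of the path in which the bonds change. How far have the bond changes come there? Judged by how far the bond changes have come at the transition state, 15% on average (under 40% early, over 60% late), the transition state is early; the per cent of the stretch says where it lies on the way, which is another measure. And how high does the transition state stand? The calculation gives a barrier of 13.4 kcal/mol at B3LYP-D3(BJ)/def2-SVP in the gas phase, in electronic energy, above the complex of the two partners. Beside it stands a barrier of 14.0 kcal/mol at ωB97M-V/def2-TZVP//B3LYP-D3(BJ)/def2-SVP in the gas phase, in electronic energy, above the complex of the two partners.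

Now for the atoms themselves. Take C7 and C6, then N3 and C1: what separates each pair, and what bond order does each pair carry partway along the stretch? 49% of the way along the stretch of the path in which the bonds change, the electronic energy at B3LYP-D3(BJ)/def2-SVP in the gas phase lies 0.4 kcal/mol above the complex of the two partners; C7-C6 measures 1.96 Å (bond order 0.66), N3-C1 measures 2.13 Å (0.54). And the same two pairs, further along the stretch? 97% of the way along that stretch, the energy lies at -75.1 kcal/mol; C7-C6 measures 1.49 Å (bond order 1.20), N3-C1 measures 1.47 Å (1.16).

A caution: the point at 97% of that stretch is not the path's end: its energy stands 31.4 kcal/mol above the minimum at the product end of the path. The step carries a reaction energy of -106.5 kcal/mol at B3LYP-D3(BJ)/def2-SVP in the gas phase, in electronic energy, between the minima at the two ends of the path.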